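Which bonds do you have to make here? In `C[C:2]#[N+:9][N-:3]c1ccccc1.CC(=O)[C:7]#[CH:8]>>CC(=O)[c:7]1[c:2](C)[n:9][n:3](-c2ccccc2)[cH:8]1`, you make C2-C7 and N3-C8. The step drawn here, read from left to right, is a 1,3-dipolar cycloaddition of a nitrile imine to an alkyne.

And which bonds do you have to break? None outright: no pair of bonded atoms comes apart in the drawing. Two bonds are redrawn, though. C2-N9 is a triple bond in the nitrile imine and C7-C8 is a triple bond in the alkyne, while on the product side each is a bond of the ring.

What exactly is on the left? You have two molecules there. The nitrile imine, `C[C:2]#[N+:9][N-:3]c1ccccc1`, has a formal plus charge on N9 and a formal minus charge on N3. Its C2 carries a methyl group, and its N3 carries a phenyl ring. Its partner, `[CH:8]#[C:7]C(C)=O`, is a terminal alkyne: C7 carries an acetyl group, and C8 carries a hydrogen.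

And on the right? You have one molecule, `CC(=O)[c:7]1[cH:8][n:3](-c2ccccc2)[n:9][c:2]1C`, a pyrazole with no formal charges. Its five-membered ring runs through C2, N9, N3, C8 and C7. Which way round have the partners joined? Look at the substituents: the methyl and acetyl groups stand on neighbouring ring carbons, and the carbon with the hydrogen is bonded to the nitrogen with the phenyl ring.

Both reaction energies are taken between the separate, relaxed molecules of the two sides, the reactant side's energy being taken off the product side's; a single level serves throughout, B3LYP-D3(BJ)/def2-SVP in the gas phase, for geometries and harmonic frequencies too; the class is one in which two molecules become one. This step's reaction energy: -114.1 kcal/mol in electronic energy, -108.2 kcal/mol with zero-point energy; the correction is +5.9 kcal/mol. Every vibration keeps some energy even at absolute zero, its zero-point energy; where two molecules join, part of their translation and rotation turns into new vibrations, which add to the product side's zero-point energy. Over all 22,029 computed steps in which two molecules become one, whatever their class, none larger than 28 non-hydrogen atoms, the correction has a median of +4.5 kcal/mol, and four in five lie between +3.4 kcal/mol and +5.6 kcal/mol; so a step of no known class is estimated by its electronic reaction energy plus 4.5 kcal/mol, with 1.1 kcal/mol as the margin. That count is mostly of cycloadditions, though, and a whole class of any kind can lie outside its margin. Among 384 counted steps of this class the median correction is +5.8 kcal/mol; +5.3 kcal/mol to +7.0 kcal/mol holds four in five; this step's own correction lies inside that range. To estimate the reaction energy with zero-point energy of a further step of this class, add 5.8 kcal/mol to its electronic reaction energy and allow 1.2 kcal/mol, that range's farthest reach from its median; the two margins come from how far the corrections scatter; the error of the level itself is in neither. On this step, by the count of molecules alone, -114.1 kcal/mol plus 4.5 kcal/mol gives -109.6 kcal/mol, 1.4 kcal/mol from the computed -108.2 kcal/mol: outside the count's margin of 1.1 kcal/mol. By the class's rule the estimate is -114.1 kcal/mol plus 5.8 kcal/mol, or -108.3 kcal/mol: a gap of 0.1 kcal/mol to the computed -108.2 kcal/mol, inside that rule's margin of 1.2 kcal/mol; on this step the class's rule is the closer of the two.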